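Let us put the step on the board: `COC[N:1]=[N+:6]=[N-:2].COC(=O)[C:9]#[C:8]C(F)(F)F>>COC[n:1]1[n:6][n:2][c:8](C(F)(F)F)[c:9]1C(=O)OC`.

Two bonds have to form, N1-C9 and N2-C8, and we see none that has to break outright. On the left, N1 is double-bonded to N6 and N6 to N2, with a positive formal charge on N6 and a negative one on N2, while C9 and C8 are joined by a triple bond. On the right, the product holds a five-membered ring with three nitrogens and two carbons in it. N1 carries the methoxymethyl group. C9 carries the ester group and C8 the trifluoromethyl group, so N1 ends up next to the ester-bearing ring carbon.

The step drawn here, read from left to right, is a 1,3-dipolar cycloaddition of an azide to an alkyne.

Partner A is `COC[N:1]=[N+:6]=[N-:2]`, which bears N1, N2 and N6, and partner B is `COC(=O)[C:9]#[C:8]C(F)(F)F`, which bears C8 and C9.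

That leaves us plenty to ask. How long are the two new bonds at the saddle point? Has one of them come further than the other there? Which partner gives up electrons? What does it cost to bend each partner into shape, and how high is the climb?

Let us take the geometry first. The optimised saddle point has lengths of 2.17 Å for N1-C9 and 2.16 Å for N2-C8 at the transition state. The finished ring has N1-C9 at 1.37 Å at the product end of the path and N2-C8 at 1.35 Å.

One convention before we go on: the bond orders are of Wiberg's kind, in the IAO basis and the charges are IAO charges. Now, has one new bond come further? At the transition state, N1-C9 and N2-C8 are about equally far along, and the two forming bonds have made 22% of their change in bond order on average at the transition state. Where does that place the saddle point between the two ends? The transition state is early, and along the path the bonds change in one stage. And what of two of the bonds that stay in the ring, N6-N2 and C9-C8? The calculation finds a bond order of 2.16 for N6-N2 at the transition state and a bond order of 2.44 for C9-C8.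

Next, the electrons. Which way do they go? Partner A has given up 0.12 e of charge at the transition state, and partner B has taken up 0.12 e of charge at the transition state.

Now we can turn to energies. What follows is electronic energy at B3LYP-D3(BJ)/def2-SVP in the gas phase, with each barrier counted from the separated molecules, wherever nothing else is named. Turning to the frontier orbitals of the two partners, the gap from the HOMO of partner B to the LUMO of partner A, 7.5 eV, is larger than the gap from the HOMO of partner A to the LUMO of partner B, 5.2 eV. What does the bending cost, what comes back from the contact between the partners, and how high is the barrier? The 16.6 kcal/mol of electronic energy to distort partner A, the 10.2 kcal/mol of electronic energy to distort partner B and the electronic interaction energy of -20.3 kcal/mol between them add up to the barrier of 6.5 kcal/mol in electronic energy above the separated molecules at B3LYP-D3(BJ)/def2-SVP in the gas phase.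

Where does the step end? The path closes with a -82.7 kcal/mol reaction energy in electronic energy between the separate, relaxed molecules of the two sides at B3LYP-D3(BJ)/def2-SVP in the gas phase.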